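The forecaster could see a drawing and the list of bonds that change, and it could see no energy, no distance and no charge. The drawn step is `C[C:3](=[CH2:8])[C:7](c1ccc([N+](=O)[O-])cc1)=[N+:1]=[N-:5]>>C[C:3]1=[C:7](c2ccc([N+](=O)[O-])cc2)[N:1]=[N:5][CH2:8]1`. On the left, C7 carries the aryl ring with its nitro group and is joined to the diazo nitrogens N1 and N5. C7 is also joined to C3, and C3 bears a methyl group and the methylene end C8. On the right, N5 is bonded to C8. The product holds a five-membered ring. C8-N5 is the one new bond, and C8 ends up as the saturated ring carbon. C3-C7 rises to a double bond, and C8-C3 and C7-N1 each drop to a single bond. The step drawn here, read from left to right, is a 1,5-electrocyclisation of a vinyldiazo compound to a 3H-pyrazole.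

The forecaster reasoned that one sigma bond made and none broken should keep the cost of this closure down. It reasoned that six electrons moving round a cycle within one molecule should help as well. The forecaster expected the ring with the nitro group to steady the reactant at C7 and to add slightly to the climb. The vinyl and diazo parts would also have to swing into the right arrangement for closure, at some cost in free energy. The forecaster concluded that these points should come to one blind figure for the barrier.

The forecaster argued that the closure should release the high energy of the diazo group and form a stable ring. It inferred that the transition state should come early. The distance C8-N5 should still be long there, and the carbon skeleton should still stay close to the open reactant.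

Now the calculation. What follows is free energy (harmonic, 1 atm) at ωB97M-V/def2-TZVP on geometries from B3LYP-D3(BJ)/def2-SVP in the gas phase wherever nothing else is named, with each barrier counted from the minimum at the reactant end of the path. The opening question for anyone planning this closure is the height of the climb. In the calculation, on the geometries optimised at B3LYP-D3(BJ)/def2-SVP, the saddle point's and those of the minima on both sides, the barrier in free energy (harmonic, 1 atm) above the minimum at the reactant end of the path in the gas phase comes to 23.5 kcal/mol at B3LYP-D3(BJ)/def2-SVP, 23.8 kcal/mol at B3LYP-D3(BJ)/def2-TZVP, 27.1 kcal/mol at M06-2X/6-311+G(d,p), 26.0 kcal/mol at ωB97X-D/def2-SVP and 24.9 kcal/mol at ωB97M-V/def2-TZVP. The blind forecast of 20.0 kcal/mol for the barrier in free energy (harmonic, 1 atm) above the minimum at the reactant end of the path at ωB97M-V/def2-TZVP//B3LYP-D3(BJ)/def2-SVP in the gas phase was 4.9 kcal/mol too low.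

Across the whole step the calculation gives a reaction energy of -14.7 kcal/mol in free energy (harmonic, 1 atm) between the minima at the two ends of the path at ωB97M-V/def2-TZVP//B3LYP-D3(BJ)/def2-SVP in the gas phase.

Next comes the new bond itself. The optimised saddle point has C8-N5 measuring 2.20 Å at the transition state. The forecast of 2.30 Å for C8-N5 was 0.10 Å too long, which counts as a hit. The finished ring has C8-N5 measuring 1.46 Å at the product end of the path.

Distances tell only part of the story of the ring closure, and the electrons come next. The bond orders are of Wiberg's kind, in the IAO basis and the charges are IAO charges, at B3LYP-D3(BJ)/def2-SVP. The two atoms that meet are C8 and N5. C8 carries a charge of -0.30 e on C8 at the reactant end of the path and a charge of -0.34 e on C8 at the transition state. N5 carries a charge of -0.10 e on N5 at the reactant end of the path and a charge of -0.07 e on N5 at the transition state.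

How far have the bonds come at the top of the climb? The new link shows a bond order of 0.42 for C8-N5, and C8-N5 stands at 39% of its change in bond order. In the carbon frame the calculation shows a bond order of 1.32 for C3-C7 beside a bond order of 1.46 for C8-C3. The nitrogen pair stands at a bond order of 2.13 for N1-N5. The blind forecast that the transition state would be early holds: the saddle point is early.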